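`O=C1CC[N+:7](=[CH2:8])[N-:6]1.Clc1ccc([C:9]#[CH:5])cc1`

Let us start with what is drawn on the board. On the left stands a five-membered ring with a carbonyl group. N6 sits next to the carbonyl carbon and carries the negative charge, while its neighbour N7 carries the positive charge and the methylene end C8. The other molecule is an alkyne: the terminal C5 bears a hydrogen, and C9 bears the chlorophenyl group. We write the step as `O=C1CC[N+:7](=[CH2:8])[N-:6]1.Clc1ccc([C:9]#[CH:5])cc1>>O=C1CC[N:7]2[CH2:8][C:9](c3ccc(Cl)cc3)=[CH:5][N:6]12`. Two bonds form, C8-C9 and N6-C5, and a ring closes. C8-N7 drops to a single bond, and C5-C9 drops from a triple to a double bond. The step drawn here, read from left to right, is a 1,3-dipolar cycloaddition of an azomethine imine to an alkyne.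

What should the climb cost us? The forecaster reasoned that the acyl group would steady the dipole. It reasoned that an alkyne would be a stiffer partner than an alkene. Those two points should push the barrier up. The chlorophenyl group, the forecaster thought, should ease the approach by lowering the alkyne's frontier orbitals (partly a mistake, as the group lowers the LUMO but raises the HOMO) and by conjugating with the forming double bond. For the energy of the whole step, the forecaster reasoned that two new bonds would outweigh the pi bonding given up. It expected the lost stabilisation of the dipole and the tension of the fused bicycle to temper that gain.

Time for energies: here the level is ωB97M-V/def2-TZVP//B3LYP-D3(BJ)/def2-SVP in the gas phase, energies are told in electronic energy and a barrier is measured from the separated molecules, save where something else is named. The calculation gives a 10.5 kcal/mol barrier in electronic energy above the separated molecules at ωB97M-V/def2-TZVP//B3LYP-D3(BJ)/def2-SVP in the gas phase. The blind forecast of 15.0 kcal/mol for the barrier in electronic energy above the separated molecules at ωB97M-V/def2-TZVP//B3LYP-D3(BJ)/def2-SVP in the gas phase lies 4.5 kcal/mol over the calculated value.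

Now we move our zero to the complex of the two partners, and the same saddle point stands at a 19.5 kcal/mol barrier in electronic energy above the complex of the two partners at ωB97M-V/def2-TZVP//B3LYP-D3(BJ)/def2-SVP in the gas phase. Between our two zeros, counted from the complex of the two partners the barrier in electronic energy at B3LYP-D3(BJ)/def2-SVP in the gas phase is 11.0 kcal/mol higher than counted from the separated molecules. One caution: in a basis of this size each partner borrows the other's basis functions once the two are close, which lowers the complex and the transition state by a few kcal/mol against the separated molecules (basis-set superposition).

Next we keep the geometries and change the method. Across the methods, the barrier in electronic energy above the separated molecules in the gas phase, always with the saddle point and the minima on both sides as optimised at B3LYP-D3(BJ)/def2-SVP, comes to 6.8 kcal/mol at B3LYP-D3(BJ)/def2-SVP, 6.2 kcal/mol at B3LYP-D3(BJ)/6-31G(d), 9.6 kcal/mol at M06-2X/6-311+G(d,p), 4.8 kcal/mol at PBE0-D3(BJ)/def2-SVP and 10.5 kcal/mol at ωB97M-V/def2-TZVP. Taking them in turn, from B3LYP-D3(BJ)/def2-SVP to B3LYP-D3(BJ)/6-31G(d)//B3LYP-D3(BJ)/def2-SVP the barrier, counted from the separated molecules, moves by 0.6 kcal/mol: the two values count as about the same; both barriers are in electronic energy in the gas phase. Then, from B3LYP-D3(BJ)/def2-SVP to M06-2X/6-311+G(d,p)//B3LYP-D3(BJ)/def2-SVP the barrier, counted from the separated molecules, rises by 2.8 kcal/mol; both barriers are in electronic energy in the gas phase. And on the board beside it, from B3LYP-D3(BJ)/def2-SVP to PBE0-D3(BJ)/def2-SVP//B3LYP-D3(BJ)/def2-SVP the barrier, counted from the separated molecules, falls by 2.0 kcal/mol; both barriers are in electronic energy in the gas phase.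

Last come the continuum media. With the first medium around the molecules, the barrier, counted from the separated molecules, rises by 5.4 kcal/mol on the way from the gas phase into a conductor-like polarizable continuum model of acetonitrile, at B3LYP-D3(BJ)/def2-SVP, in electronic energy, and the barrier, counted from the separated molecules, rises by 4.5 kcal/mol on the way from the gas phase into the SMD (solvation model based on density) continuum model of acetonitrile, at B3LYP-D3(BJ)/def2-SVP, in electronic energy. Turning to the other medium, the barrier, counted from the separated molecules, rises by 2.8 kcal/mol on the way from the gas phase into a conductor-like polarizable continuum model of toluene, at B3LYP-D3(BJ)/def2-SVP, in electronic energy, and the barrier, counted from the separated molecules, rises by 2.1 kcal/mol on the way from the gas phase into the SMD (solvation model based on density) continuum model of toluene, at B3LYP-D3(BJ)/def2-SVP, in electronic energy.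

Where does the step lead? The path ends at a reaction energy of -50.3 kcal/mol in electronic energy between the minima at the two ends of the path at ωB97M-V/def2-TZVP//B3LYP-D3(BJ)/def2-SVP in the gas phase. A second method gives a reaction energy of -51.2 kcal/mol in electronic energy between the minima at the two ends of the path at B3LYP-D3(BJ)/def2-SVP in the gas phase. The separate molecules give a reaction energy of -59.3 kcal/mol in electronic energy between the separate, relaxed molecules of the two sides at ωB97M-V/def2-TZVP//B3LYP-D3(BJ)/def2-SVP in the gas phase. The blind forecast of -44.0 kcal/mol for the reaction energy in electronic energy between the separate, relaxed molecules of the two sides at ωB97M-V/def2-TZVP//B3LYP-D3(BJ)/def2-SVP in the gas phase lies 15.3 kcal/mol over the calculated value.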